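`O=[c:8]1[o:3][n:4][c:7](-[c:9]2ccccc2Cc2ccccc2)[o:6]1>>O=[C:8]=[O:3].c1ccc(Cc2cccc[c:9]2[N:4]=[C:7]=[O:6])cc1`

`O=[c:8]1[o:3][n:4][c:7](-[c:9]2ccccc2C(F)(F)F)[o:6]1>>O=[C:8]=[O:3].FC(F)(F)c1cccc[c:9]1[N:4]=[C:7]=[O:6]`

Read from left to right, both reactions drawn here are of one class: each is a loss of carbon dioxide from a dioxazolone to an isocyanate (the Lossen type).

One group is the whole difference: the benzyl member has a benzyl group, a methylene carbon bearing a phenyl ring, where the trifluoromethyl member has a trifluoromethyl group. Everything else in the two reactants is identical. Each reactant is a benzene ring carrying a dioxazolone, a five-membered ring of one nitrogen, two oxygens and two carbons. Going round that ring by labels: C8, which also bears the exocyclic carbonyl oxygen, then O3, N4, C7 and O6, with O6 closing back onto C8. C9 is the benzene carbon attached to C7. The changed group stands on the benzene carbon adjacent to C9; that carbon has no bond forming or breaking, and neither does the group itself. Bond changes, the same for both members: C9-N4 forms, and C9-C7, N4-O3 and C8-O6 break. C7-O6 rises to a double bond, and so does O3-C8. Products: carbon dioxide, built from C8, O3 and the carbonyl oxygen, plus an isocyanate, with N4, C7 and O6 in a row on C9. Each isocyanate keeps its member's group on the carbon adjacent to C9.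

Either member's barrier starts from the reactant at its lowest located minimum; which barrier is the lower is said only for gaps over 1.0 kcal/mol; the numbers compared are barriers at B3LYP-D3(BJ)/def2-SVP in the gas phase; both kinds of energy are computed on one set of geometries, optimised at B3LYP-D3(BJ)/def2-SVP, with the harmonic frequencies from there; 298.15 K and 1 atm, ideal gas, are the conditions of the free energies.

The benzyl member's barrier stands at 38.3 kcal/mol and the trifluoromethyl member's at 39.5 kcal/mol in electronic energy, a gap of 1.2 kcal/mol with the benzyl member as the lower.

For the benzyl member the barrier in free energy is 34.9 kcal/mol, for the trifluoromethyl member it is 34.9 kcal/mol; to the tenth there is no gap: too close to call.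

Going from electronic energy to free energy, the barrier of the benzyl member moves by -3.4 kcal/mol, that of the trifluoromethyl member by -4.6 kcal/mol; the trifluoromethyl member's barrier less the benzyl member's makes a gap of +1.2 kcal/mol before the change and of 0.0 kcal/mol after, a move of 1.2 kcal/mol.

Among 269 counted pairs that 190 reactions of the class form, a gap moves by 0.2 kcal/mol in the median where a barrier moves by 4.3 kcal/mol (sizes alone), and by 0.5 kcal/mol or less in eight pairs of ten; where the gap is called in electronic energy, in 63 pairs, the order holds in free energy in 36, turns in none and is too close to call in 27; this pair is among those counted.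

For a further pair of this class, the gap in electronic energy carries over to free energy as it is, within 0.5 kcal/mol in eight cases of ten; the barriers themselves move at least twice as far: 4.3 kcal/mol in the median against 0.2 kcal/mol; these numbers leave aside how near the harmonic treatment comes to the truth.

Here the gap moves by 1.2 kcal/mol, which is beyond the allowance of 0.5 kcal/mol; the benzyl member has the lower barrier in electronic energy; in free energy the two are too close to call.

How often such an estimate holds was counted on some computed cases of the class; for further cases it may hold less often.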